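Two bonds have to be made in `[CH:9]#[N+:3][CH2-:8].O=[N+]([O-])/[CH:4]=[CH:1]/C1CC1>>O=[N+]([O-])[C@H:4]1[CH2:8][N:3]=[CH:9][C@@H:1]1C1CC1`: C9-C1 and C8-C4 form, and no bond breaks outright. C1-C4, the double bond of the alkene as drawn, drops to a single bond. N3-C8 is drawn as a single bond on each side of the arrow.

As drawn, from left to right, this step is a 1,3-dipolar cycloaddition of a nitrile ylide to an alkene.

The case is compact enough to read atom by atom. The ylide `[CH:9]#[N+:3][CH2-:8]` is a chain of three heavy atoms, C9, N3 and C8. C9 carries one hydrogen and no other substituent, and it is triply bonded to N3 as drawn. N3 bears the formal positive charge. C8 is a methylene end and bears the formal negative charge. The partner `O=[N+]([O-])/[CH:4]=[CH:1]/C1CC1` is an alkene with one substituent at each carbon, the two drawn trans across the double bond. C4 carries a nitro group and one hydrogen, and C1 carries a cyclopropyl group and one hydrogen.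

The connectivity of the product `O=[N+]([O-])[C@H:4]1[CH2:8][N:3]=[CH:9][C@@H:1]1C1CC1` records how the two partners are joined. The end of the ylide that bears a hydrogen, C9, is bonded to the carbon that bears the cyclopropyl group, C1. The methylene end, C8, is bonded to the carbon that bears the nitro group, C4. The result is a five-membered ring, which runs C1, C4, C8, N3, C9 and back to C1. Within this ring, N3 and C9 are joined by a double bond, where the ylide has a triple bond as drawn. C8 now stands as a methylene group between N3 and C4. C1 and C4 are neighbouring stereocentres, each drawn with a defined configuration, and each keeps its hydrogen and its substituent. The nitro group stands on C4 in the product as in the alkene, and the three-membered ring of the cyclopropyl group stands on C1, drawn unchanged.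

The drawn structures fix the connectivity at the two ends of the step. The path between those ends is for the calculation to describe.

How far a bond has come means the share that it has made of its change in Wiberg bond order between the path's two ends; energies are electronic, at B3LYP-D3(BJ)/def2-SVP, in the gas phase, counted from the complex of the two partners. This step's barrier is 6.8 kcal/mol and its reaction energy -59.8 kcal/mol. The saddle point in numbers: C9-C1 2.25 Å (bond order 0.30) and C8-C4 2.70 Å (bond order 0.15). At the saddle point the two forming bonds have come 23% of their way on the mean; its class, 166 steps computed alike, has a median of 23%, with eight of ten from 17% to 27%: this step lies inside that span. These steps split at their median reaction energy, -61.9 kcal/mol: the more downhill half has its saddle points at a median of 22%, the other half at 24%: in this class the bonds have come less far at the saddle points of the more downhill steps; this step is of the less downhill half. Three classes, computed alike and ordered by their median reaction energies, each with that median and, behind it, the median of how far the bonds have come at its saddle points: this step's class, 166 steps: -61.9 kcal/mol, 23%; a hetero-Diels-Alder reaction of a diene with a heterodienophile, 614 steps: -15.4 kcal/mol, 43%; a 1,5-electrocyclisation of a vinyldiazo compound to a 3H-pyrazole, 58 steps: -2.4 kcal/mol, 41%. On the same geometries the more reliable ωB97M-V/def2-TZVP gives this step a reaction energy of -68.5 kcal/mol. At ωB97M-V/def2-TZVP the median reaction energy for this step's class would be about -70 kcal/mol in place of -61.9 kcal/mol. At ωB97M-V/def2-TZVP the median reaction energy for the 1,5-electrocyclisation of a vinyldiazo compound to a 3H-pyrazole would be about -9 kcal/mol in place of -2.4 kcal/mol.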